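How high is the barrier of this step, and which number should I quote for it?

Look at the drawing first: `CC/[CH:3]=[N+:8](/C)[O-:1].C/[CH:6]=[CH:4]\C(F)(F)F>>CC[C@H:3]1[N:8](C)[O:1][C@@H:4](C(F)(F)F)[C@H:6]1C`. On the left, C3 carries an ethyl group and is double-bonded to N8. N8 carries a methyl group and O1, with the positive formal charge on N8 and the negative one on O1. In the other partner, C6 carries a methyl group and C4 carries a trifluoromethyl group.

The step drawn here, read from left to right, is a 1,3-dipolar cycloaddition of a nitrone to an alkene.

C3-C6 and O1-C4 form, while C3-N8 and C6-C4 each drop to a single bond. The product has a five-membered ring of C3, N8, O1, C4 and C6.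

What might one have said before any calculation? The forecaster assumed that both new bonds would form in one step. It reasoned that the barrier was set by the cost of bending the two planar pi systems toward each other. It expected the new bonds to pay part of that cost back. It thought the trifluoromethyl group would pull electron density out of the double bond and make the alkene a better partner. It expected the two cis substituents to raise the barrier somewhat. For the reaction energy it reasoned that two pi bonds were traded for two single bonds in a new ring. It expected the step to be clearly downhill, and it thought the lost stabilization of the nitrone would temper this.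

Now for the numbers. The level is ωB97M-V/def2-TZVP//B3LYP-D3(BJ)/def2-SVP in the gas phase, the energies are given in electronic energy and a barrier is counted from the separated molecules, unless something else is named.

On this footing the step has a barrier of 15.2 kcal/mol at ωB97M-V/def2-TZVP//B3LYP-D3(BJ)/def2-SVP in the gas phase, in electronic energy, above the separated molecules.

The blind forecast of 16.5 kcal/mol for the barrier in electronic energy above the separated molecules at ωB97M-V/def2-TZVP//B3LYP-D3(BJ)/def2-SVP in the gas phase proved 1.3 kcal/mol too high, which counts as a hit.

That is the bare electronic energy, and the same saddle point can be quoted in other kinds of energy. Zero-point energy is the vibrational energy that a molecule keeps even in its lowest state. With that term included, the step shows a barrier of 16.9 kcal/mol at ωB97M-V/def2-TZVP//B3LYP-D3(BJ)/def2-SVP in the gas phase, in electronic energy with zero-point energy, above the separated molecules. Enthalpy gives a barrier of 16.1 kcal/mol at ωB97M-V/def2-TZVP//B3LYP-D3(BJ)/def2-SVP in the gas phase, in enthalpy, above the separated molecules. Free energy gives a barrier of 31.0 kcal/mol at ωB97M-V/def2-TZVP//B3LYP-D3(BJ)/def2-SVP in the gas phase, in free energy (harmonic, 1 atm), above the separated molecules. A separate treatment of the low modes gives a barrier of 31.2 kcal/mol at ωB97M-V/def2-TZVP//B3LYP-D3(BJ)/def2-SVP in the gas phase, in free energy (low modes after Grimme, 1 atm), above the separated molecules. The other standard state gives a barrier of 29.1 kcal/mol at ωB97M-V/def2-TZVP//B3LYP-D3(BJ)/def2-SVP in the gas phase, in free energy (harmonic, 1 M), above the separated molecules. With both choices made, the step shows a barrier of 29.3 kcal/mol at ωB97M-V/def2-TZVP//B3LYP-D3(BJ)/def2-SVP in the gas phase, in free energy (low modes after Grimme, 1 M), above the separated molecules.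

Every barrier so far stood on the separated molecules. The two partners also meet in a complex at the start of the path, and that gives a second zero for the count. From this second zero the calculation has a barrier of 19.2 kcal/mol at ωB97M-V/def2-TZVP//B3LYP-D3(BJ)/def2-SVP in the gas phase, in electronic energy, above the complex of the two partners. The free-energy counterpart is a barrier of 24.2 kcal/mol at ωB97M-V/def2-TZVP//B3LYP-D3(BJ)/def2-SVP in the gas phase, in free energy (harmonic, 1 atm), above the complex of the two partners.

Where does the step lead? The path ends with a -26.9 kcal/mol reaction energy at ωB97M-V/def2-TZVP//B3LYP-D3(BJ)/def2-SVP in the gas phase, in electronic energy, between the minima at the two ends of the path. The two sides also show a -31.0 kcal/mol reaction energy at ωB97M-V/def2-TZVP//B3LYP-D3(BJ)/def2-SVP in the gas phase, in electronic energy, between the separate, relaxed molecules of the two sides.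

The blind forecast of -26.0 kcal/mol for the reaction energy in electronic energy between the separate, relaxed molecules of the two sides at ωB97M-V/def2-TZVP//B3LYP-D3(BJ)/def2-SVP in the gas phase proved 5.0 kcal/mol too high.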